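What does the drawing itself settle? The step is `CCC[C:7]#[N+:1][S-:5].C[CH:9]=[CH2:2]>>CCC[C:7]1=[N:1][S:5][CH2:2][C@@H:9]1C`. C7 carries a propyl chain and is bonded to N1, and N1 is bonded to the terminal sulfur S5. In the alkene, C9 carries the methyl group and C2 is the methylene end. C7-C9 and S5-C2 form, and C9-C2 drops to a single bond. The product holds a five-membered ring. The step drawn here, read from left to right, is a 1,3-dipolar cycloaddition of a nitrile sulfide to an alkene.

How high should the climb be? From the structures one would expect the orbital match to favour the opposite pairing of ends. One would also expect the propyl chain and the methyl group to approach each other on this path. Even so the forecaster judged the climb easy because the bent dipole should cost little to reach. It argued that a soft forming carbon-sulfur bond would allow an early transition state.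

And the overall energy? The forecaster reasoned that the dipole would give up a weak formal triple bond and a high-energy sulfur-nitrogen arrangement. It thought the two new single bonds and the carbon-nitrogen double bond would repay that. It reasoned that the weak carbon-sulfur bond would temper the release of energy. It concluded that the instability of the dipole would push the other way.

Before any number, the convention has to be fixed: the level is ωB97M-V/def2-TZVP//B3LYP-D3(BJ)/def2-SVP in the gas phase and the energies are given in electronic energy, unless something else is named; a barrier is counted from the separated molecules. For this saddle point the calculation finds a 10.7 kcal/mol barrier in electronic energy above the separated molecules at ωB97M-V/def2-TZVP//B3LYP-D3(BJ)/def2-SVP in the gas phase. The blind forecast of 9.5 kcal/mol for the barrier in electronic energy above the separated molecules at ωB97M-V/def2-TZVP//B3LYP-D3(BJ)/def2-SVP in the gas phase lies 1.2 kcal/mol under the calculated value and counts as a hit.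

Is that count tied to its zero? The two partners also form a complex, and the same saddle point stands at a 16.2 kcal/mol barrier in electronic energy above the complex of the two partners at ωB97M-V/def2-TZVP//B3LYP-D3(BJ)/def2-SVP in the gas phase. How far apart do the two zeros lie? Counted from the complex of the two partners the barrier in electronic energy at B3LYP-D3(BJ)/def2-SVP in the gas phase is 7.0 kcal/mol higher than counted from the separated molecules. Keep basis-set superposition in mind: with a double-zeta basis, partners that sit close use each other's basis functions, so the complex and the saddle point both come out a few kcal/mol too low relative to the separated molecules.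

What happens when the geometries stay and the method changes? With the saddle point and the minima on both sides kept as optimised at B3LYP-D3(BJ)/def2-SVP, the barrier in electronic energy above the separated molecules in the gas phase comes to 6.1 kcal/mol at B3LYP-D3(BJ)/def2-SVP, 6.2 kcal/mol at B3LYP-D3(BJ)/6-31G(d), 5.3 kcal/mol at PBE0-D3(BJ)/def2-SVP, 11.2 kcal/mol at ωB97X-D/6-311+G(d,p) and 10.7 kcal/mol at ωB97M-V/def2-TZVP. Take the basis set alone: set against B3LYP-D3(BJ)/def2-SVP, B3LYP-D3(BJ)/6-31G(d)//B3LYP-D3(BJ)/def2-SVP moves the barrier, counted from the separated molecules, by 0.1 kcal/mol, which counts as about the same, both in electronic energy in the gas phase. Then a change of functional: set against B3LYP-D3(BJ)/def2-SVP, PBE0-D3(BJ)/def2-SVP//B3LYP-D3(BJ)/def2-SVP moves the barrier, counted from the separated molecules, by 0.7 kcal/mol, which counts as about the same, both in electronic energy in the gas phase. One comparison remains: set against B3LYP-D3(BJ)/def2-SVP, ωB97X-D/6-311+G(d,p)//B3LYP-D3(BJ)/def2-SVP raises the barrier, counted from the separated molecules, by 5.2 kcal/mol, both in electronic energy in the gas phase.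

Where does the step lead? The path has a -44.3 kcal/mol reaction energy in electronic energy between the minima at the two ends of the path at ωB97M-V/def2-TZVP//B3LYP-D3(BJ)/def2-SVP in the gas phase. The step shows a -36.1 kcal/mol reaction energy in electronic energy between the minima at the two ends of the path at B3LYP-D3(BJ)/def2-SVP in the gas phase. The two sides have a -49.8 kcal/mol reaction energy in electronic energy between the separate, relaxed molecules of the two sides at ωB97M-V/def2-TZVP//B3LYP-D3(BJ)/def2-SVP in the gas phase. The blind forecast of -50.0 kcal/mol for the reaction energy in electronic energy between the separate, relaxed molecules of the two sides at ωB97M-V/def2-TZVP//B3LYP-D3(BJ)/def2-SVP in the gas phase lies 0.2 kcal/mol under the calculated value and counts as a hit.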